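The bonds to be made and broken stand in `[CH2:7]=[S+:9][O-:1].C/[CH:6]=[CH:4]\C=O>>C[C@H:6]1[O:1][S:9][CH2:7][C@H:4]1C=O`. The step drawn here, read from left to right, is a 1,3-dipolar cycloaddition of a sulfine (a thiocarbonyl oxide) to an alkene.

Which bonds change? Two bonds form, C7-C4 and O1-C6, and no bond breaks as drawn. C7-S9 drops to a single bond, and C4-C6 drops to a single bond.

What do the two molecules bring? The sulfine has a methylene end at C7, double-bonded to S9, which bears a formal positive charge and holds O1, with a formal negative charge. The alkene carries a methyl group on C6 and a formyl group on C4, drawn cis across C4-C6.

What is made? The product is a five-membered ring of O1, S9, C7, C4 and C6, with no formal charges and with C4 and C6 as stereocentres.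

What shape has the saddle point? The transition state is exo, with the formyl group s-cis to the C4-C6 double bond, and its reacting atoms form a ring of five atoms.

Every barrier here is an electronic energy at B3LYP-D3(BJ)/def2-SVP; barriers are heights above the separated molecules; the structures are the gas-phase ones throughout, and a solvent model is laid on them in single-point calculations. This step's barrier stands at 6.2 kcal/mol in the gas phase and at 7.4 kcal/mol in a conductor-like polarizable continuum model of toluene: a change of +1.2 kcal/mol. In the class as counted, 492 steps, the shifts centre on a median of +1.3 kcal/mol, with eight of ten inside +0.7 kcal/mol to +1.9 kcal/mol; this step, itself counted, lies within that span. If a further step of this class is in question, the barrier in the gas phase plus 1.3 kcal/mol serves as the estimate of the one in the conductor-like model of toluene; that estimate has a margin of 0.6 kcal/mol, the span's greatest distance from the median; no error of a continuum model is in that margin, only the spread of the shift. With this step's own numbers the rule reads 6.2 kcal/mol plus 1.3 kcal/mol, or 7.5 kcal/mol, while the conductor-like model of toluene gives 7.4 kcal/mol, a distance of 0.1 kcal/mol, inside the margin; the barrier in the gas phase, left as it is, lies 1.2 kcal/mol from the value computed in the conductor-like model of toluene. Oxidised sulfur needs a larger basis than def2-SVP. B3LYP-D3(BJ)/def2-SVP puts this step's gas-phase barrier too low: on the same geometries ωB97M-V/def2-TZVP gives 16.3 kcal/mol.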